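In the reactant `Brc1ccc(/[CH:4]=[CH:5]\[O:9][CH2:7][CH:2]=[CH2:6])cc1` an oxygen atom, O9, joins an allyl group to a vinyl group, and the carbon C4 of that vinyl group carries a bromophenyl ring. C4 and the allyl terminus C6 lie at the two ends of a chain of six atoms. In the product `Brc1ccc([C@H:4]([CH2:6][CH:2]=[CH2:7])[CH:5]=[O:9])cc1` the bond C4-C6 forms and O9-C7 breaks. C5-O9 rises to a double bond and C4-C5 drops to a single bond. C7-C2 rises to a double bond and C2-C6 drops to a single bond. C4 ends as a saturated stereocentre next to an aldehyde group. The saddle point considered is the one in which the reacting atoms form a ring of six atoms in the boat shape.

From the structures alone, the forecaster reasoned that the trade of a carbon-carbon double bond and an ether link for a carbonyl group should release energy. It reasoned that the release should be trimmed because the aryl ring gives up its conjugation with the vinyl double bond. The cis placement of aryl ring and oxygen was expected to give a part of that back by destabilising the starting point. For the climb, the forecaster argued that the aryl ring on C4 should stabilise the saddle point by delocalising partial radical or polar character. The boat shape was expected to cost something over a chair, and the forecaster thought that this penalty should be on the small side, since a chair would put the cis aryl group pseudoaxial.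

A convention is needed at this point: barriers are counted from the reactant at its lowest located minimum; unless something else is named they are given in electronic energy, in the gas phase, at ωB97M-V/def2-TZVP//B3LYP-D3(BJ)/def2-SVP. On this footing the rearrangement has a 35.6 kcal/mol barrier in electronic energy above the reactant at its lowest located minimum at ωB97M-V/def2-TZVP//B3LYP-D3(BJ)/def2-SVP in the gas phase. On the height of the climb, the blind forecast of 29.0 kcal/mol for the barrier in electronic energy above the reactant at its lowest located minimum at ωB97M-V/def2-TZVP//B3LYP-D3(BJ)/def2-SVP in the gas phase came out 6.6 kcal/mol too low. Across the step the calculation finds a reaction energy of -15.6 kcal/mol in electronic energy between the separate, relaxed molecules of the two sides at ωB97M-V/def2-TZVP//B3LYP-D3(BJ)/def2-SVP in the gas phase. The blind forecast of -16.0 kcal/mol for the reaction energy in electronic energy between the separate, relaxed molecules of the two sides at ωB97M-V/def2-TZVP//B3LYP-D3(BJ)/def2-SVP in the gas phase came out 0.4 kcal/mol too low, which counts as a hit.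

The same saddle point can be quoted in other kinds of energy. As a first correction, going from electronic energy to electronic energy with zero-point energy at B3LYP-D3(BJ)/def2-SVP in the gas phase lowers the barrier, counted from the reactant at its lowest located minimum, by 1.5 kcal/mol. The thermal terms come next: going from electronic energy to enthalpy at B3LYP-D3(BJ)/def2-SVP in the gas phase lowers the barrier, counted from the reactant at its lowest located minimum, by 1.9 kcal/mol. With the harmonic entropy included, the step shows a 35.6 kcal/mol barrier in free energy (harmonic, 1 atm) above the reactant at its lowest located minimum at ωB97M-V/def2-TZVP//B3LYP-D3(BJ)/def2-SVP in the gas phase. In the treatment of low modes after Grimme, the entropy of each vibration lies between that of a harmonic oscillator and that of a free rotor, closer to the rotor the softer the vibration is, while zero-point energy and enthalpy stay harmonic. So treated, the step has a 34.9 kcal/mol barrier in free energy (low modes after Grimme, 1 atm) above the reactant at its lowest located minimum at ωB97M-V/def2-TZVP//B3LYP-D3(BJ)/def2-SVP in the gas phase. For the other standard state the computed value is a 34.9 kcal/mol barrier in free energy (low modes after Grimme, 1 M) above the reactant at its lowest located minimum at ωB97M-V/def2-TZVP//B3LYP-D3(BJ)/def2-SVP in the gas phase.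

There remains the starting point of the count. The path that runs back from the saddle point ends in a minimum of its own. For this second starting point the optimised structures yield a 32.4 kcal/mol barrier in electronic energy above the minimum at the reactant end of the path at ωB97M-V/def2-TZVP//B3LYP-D3(BJ)/def2-SVP in the gas phase.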